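Start with what the forecaster could see, and what it could not. It had the structures, the list of bonds that change, the level and the medium; it had no number of the calculation at all. You stand where it stood. Here is the reaction as drawn: `C[C:4](C[O:7][C:2](=O)O)=[O:8]>>C[C@@:4]1([O:8][C:2](=O)O)C[O:7]1`.

Read it from the left. C4 is a ketone carbon carrying a methyl group and a methylene group, and O8 is its carbonyl oxygen. The methylene group leads to O7, and O7 is bound to C2, the carbonate carbon, which also bears a hydroxyl group and a doubly bound oxygen. What has to happen? C2-O8 forms, C2-O7 breaks, C4-O7 closes a ring, and C4-O8 drops to a single bond. On the right you find a three-membered ring of C4, the methylene carbon and O7, with the carbonate group now on O8. The reacting atoms C2, O7, C4 and O8 form a ring of four atoms at the transition state.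

How would someone reason from this alone? The forecaster reasoned that nothing here was charged or strongly polarised. It argued that the motion would therefore rest on the weak nucleophilicity of a ketone oxygen toward a carbonate carbon. It pictured C2 with partial bonds to two oxygens while C4 pyramidalised and O7 closed the ring, and it judged that arrangement costly. From that the forecaster expected a barrier in the range of neutral concerted rearrangements that break a carbonyl double bond. The forecaster thought the step should be distinctly uphill, and it reasoned that the transition state should therefore look like the product. It expected C2-O8 to be fairly advanced and C4-O7 to be developed too, at a somewhat greater length. The forecaster assumed that ring closure would lag the transfer of the carbonate group. It concluded that the transition state would be late.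

Now to the calculation. The level is M06-2X/def2-TZVP//B3LYP-D3(BJ)/def2-SVP in the gas phase and the energies are given in electronic energy, unless something else is named; a barrier is counted from the minimum at the reactant end of the path. The search ends on a structure with a single imaginary frequency of 478i cm-1. How high is the climb to it? Keeping the structures of the saddle point and of the minima on both sides as B3LYP-D3(BJ)/def2-SVP gave them, the barrier in electronic energy above the minimum at the reactant end of the path in the gas phase is 67.8 kcal/mol at B3LYP-D3(BJ)/def2-SVP, 67.6 kcal/mol at ωB97M-V/def2-TZVP and 71.0 kcal/mol at M06-2X/def2-TZVP. The blind forecast of 52.0 kcal/mol for the barrier in electronic energy above the minimum at the reactant end of the path at M06-2X/def2-TZVP//B3LYP-D3(BJ)/def2-SVP in the gas phase lies 19.0 kcal/mol under the calculated value. And the step as a whole? Its balance is a reaction energy in electronic energy between the minima at the two ends of the path at M06-2X/def2-TZVP//B3LYP-D3(BJ)/def2-SVP in the gas phase that comes to 20.6 kcal/mol.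

Next, the bonds one at a time. Take the bond that closes the ring. You find a C4-O7 distance of 1.39 Å at the product end of the path and a C4-O7 distance of 1.99 Å at the transition state. The forecast of 2.05 Å for C4-O7 is 0.06 Å longer than the calculated value and counts as a hit.

The other forming bond joins O8 to the carbonate carbon. Here the optimised structures have a C2-O8 distance of 1.34 Å at the product end of the path and a C2-O8 distance of 1.55 Å at the transition state. On this distance, the forecast of 1.85 Å for C2-O8 is 0.30 Å longer than the calculated value.

What about the bond that breaks? You go from a C2-O7 distance of 1.34 Å at the reactant end of the path to a C2-O7 distance of 1.97 Å at the transition state.

Lengths are one measure; now take a second one. The charges are IAO charges and the bond orders are of Wiberg's kind, in the IAO basis, at B3LYP-D3(BJ)/def2-SVP. On that scale you read C4-O7 with a bond order of 0.34 at the transition state, C2-O8 with a bond order of 0.67 and C2-O7 with a bond order of 0.32. Beside them stands C4-O8 with a bond order of 1.37. C4-O7 has covered 33% of the way to its product bond order. C2-O8 has covered 63% of the way to its product bond order. C2-O7 has covered 70% of the way to its product bond order. C2-O8 is further along than C4-O7 at the transition state. What moves in the imaginary mode? C2-O7 makes up 52% of the stretching of the three forming and breaking bonds in the imaginary mode. And the sequence? Along the path the bonds change in one stage, and along the path C2-O7 changes before C4-O7. The calculation also assigns a synchronicity of 0.80 at the transition state. On average the three forming and breaking bonds stand at 56% of their change in bond order at the transition state. Where on the path, then, does the summit stand? The blind forecast that the transition state would be late does not hold: this is a central transition state.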